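`C[C:5](=O)[N:4](O)[C:9](O)=[O:3]`

In both members an acetyl group, a hydroxy group and a carbonyl carbon sit on one nitrogen, N4. The acetyl carbon is C5, the neighbouring carbonyl carbon is C9, and C9 carries the oxygen O3. The hydroxy member is `C[C:5](=O)[N:4](O)[C:9](O)=[O:3]` and the amino member is `C[C:5](=O)[N:4](O)[C:9](N)=[O:3]`. The one position that varies is the second group on C9: a hydroxy group in one case, an amino group in the other. C9 neither gains nor gives up a neighbour, but it is directly joined to both N4 and O3, the two atoms between which the acetyl group moves. As drawn, C5-O3 forms and N4-C5 breaks. N4-C9 rises to a double bond and C9-O3 drops to a single bond. The atoms C5, O3, C9 and N4 make up a ring of four atoms at the transition state. The products are `CC(=O)O/C(O)=N/O` and `CC(=O)O/C(N)=N/O`.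

From the structures one would expect the group on C9 to act on both ends of the transfer. The forecaster reasoned that O3 must attack the acetyl carbon as a nucleophile and that an amino group would push more electron density toward that oxygen than a hydroxy group. The forecaster argued that N4 would take up negative character as the acetyl group departs, and that the emerging double bond to C9 should be better stabilised by the amino group. Both effects were expected to operate in the transition state itself, so the amino member should have the clearly lower barrier.

For the energies, what follows is electronic energy at ωB97M-V/def2-TZVP on geometries from B3LYP-D3(BJ)/def2-SVP in the gas phase wherever nothing else is named, with each barrier counted from the minimum at the reactant end of the path. The calculation finds that the barrier in electronic energy above the minimum at the reactant end of the path at ωB97M-V/def2-TZVP//B3LYP-D3(BJ)/def2-SVP in the gas phase of the hydroxy member and that of the amino member lie 0.5 kcal/mol apart, which counts as about the same. On the barriers of the two members: the blind forecast that the amino member would have the lower barrier does not hold: the barrier in electronic energy above the minimum at the reactant end of the path at ωB97M-V/def2-TZVP//B3LYP-D3(BJ)/def2-SVP in the gas phase for the amino member, 32.6 kcal/mol, and that for the hydroxy member, 33.1 kcal/mol, are about the same.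

The group that was changed stands next to O3. The bond to ask about next is C5-O3, and the calculation gives that C5-O3 at the transition state of the hydroxy member, 1.86 Å, is longer than that bond at the transition state of the amino member, 1.79 Å. For the remaining quantities, by bond order is meant the Wiberg bond order in the IAO basis, by charge the IAO charge, at B3LYP-D3(BJ)/def2-SVP. Across the rest of the four-membered ring, the two members are about the same in the N4-C5 distance, the charge on C5, the charge on N4 and the charge on O3, all at the transition state. Within the hydroxy member, N4-C5 is further along than C5-O3 at the transition state of the hydroxy member. As to the place of the saddle point along the path, the transition state is central in both members. For the end of the step the calculation gives that the reaction energy in electronic energy between the minima at the two ends of the path at ωB97M-V/def2-TZVP//B3LYP-D3(BJ)/def2-SVP in the gas phase for the amino member, 10.0 kcal/mol, and that for the hydroxy member, 9.8 kcal/mol, are about the same.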